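Here is the problem as it is set. We are given the step `[H]/N=[C:2](\[CH:9]=C)[CH2:7][C:3](=O)N=C>>N=[C:2]=[CH2:7].C=N[C:3](=O)[CH:9]=C`, in which one reactant gives two products. How high is the barrier, and which of the bonds C3-C9 and C7-C3 is further along at the transition state? For the convention, energies are given in electronic energy at B3LYP-D3/TZVP in the gas phase, unless something else is named, and a barrier is counted from the reactant as the data set optimised it on its own. The energies are the RGD1 data set's own, at B3LYP-D3/TZVP; the set assigned the saddle point to this reaction with a trained classifier and reports no path followed from it at a DFT level; bond orders and charges are ours, at B3LYP-D3(BJ)/def2-SVP on the data set's geometries.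

Let us read the structures together. In the reactant `[H]/N=[C:2](\[CH:9]=C)[CH2:7][C:3](=O)N=C` the methylene carbon C7 bridges the imine carbon C2 and the carbonyl carbon C3, and the vinyl carbon C9 is bonded to C2. In the products, C9 is bonded to C3 in `C=N[C:3](=O)[CH:9]=C`, and C2 and C7 are joined in `N=[C:2]=[CH2:7]`. So C3-C9 forms, C7-C3 breaks and C2-C9 breaks. C7-C2 rises to a double bond. The four reacting atoms C2, C7, C3 and C9 make a ring of four at the saddle point, and the vinyl group changes its anchor across a bridge of one atom.

What would one say without a computer? The forecaster reasoned that a four-centre arrangement of this kind should give poor orbital overlap in a thermal process, and it reasoned that the barrier should therefore be high. It thought that the oxygen and nitrogen on C3 would make that carbon ready to accept C9, and that the unsaturated vinyl group could spread out whatever character develops on C9. The forecaster judged this help to be limited. It also argued that breaking two sigma bonds while making one should push the saddle point toward the products. From this it expected the breaking bond from C2 to C9 to be stretched, and it expected the new bond from C3 to C9 to be long.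

We turn to the height. For this case the calculation gives a barrier of 82.5 kcal/mol in electronic energy at B3LYP-D3/TZVP in the gas phase (above the reactant as the data set optimised it on its own). On that number, the blind forecast of 55.0 kcal/mol for the barrier in electronic energy at B3LYP-D3/TZVP in the gas phase (above the reactant as the data set optimised it on its own) came out 27.5 kcal/mol too low. Between the two sides the calculation gives a reaction energy of 27.6 kcal/mol in electronic energy at B3LYP-D3/TZVP in the gas phase (between the molecules of the two sides, each as the data set optimised it on its own). For the back reaction it gives a 54.9 kcal/mol reverse barrier in electronic energy at B3LYP-D3/TZVP in the gas phase (above the separate products, each as the data set optimised it on its own).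

Next, the geometry of the four-membered ring. The saddle point shows 1.69 Å for C3-C9 and 1.59 Å for C7-C3 and 2.13 Å for C2-C9 at the transition state. On the new bond, the forecast of 2.20 Å for C3-C9 came out 0.51 Å too long. On the bond that the vinyl group gives up, the forecast of 2.10 Å for C2-C9 came out 0.03 Å too short, which counts as a hit.

How far has each bond come? We need bond orders for that question, and the charges are IAO charges and the bond orders are of Wiberg's kind, in the IAO basis, at B3LYP-D3(BJ)/def2-SVP on the data set's geometries. For the vinyl group's two bonds: C3-C9 stands at 70% of its change in bond order at the transition state, and C2-C9 stands at 71% of its change in bond order. For the bridge bond to the carbonyl carbon: C7-C3 stands at 12% of its change in bond order. The calculation gives a bond order of 0.83 for C7-C3, and for the bridge's other bond it gives a bond order of 1.08 for C7-C2. On the comparison we were asked for: at the transition state, C3-C9 is further along than C7-C3. Over the whole ring, on average the three forming and breaking bonds stand at 51% of their change in bond order at the transition state.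

Answer: a barrier of 82.5 kcal/mol in electronic energy at B3LYP-D3/TZVP in the gas phase (above the reactant as the data set optimised it on its own); C3-C9 further along than C7-C3 at the transition state.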